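`[C:2](=[O:5])([CH:4]1CCCCC1)[N:1]([c:6]1[s:3]c2cccc(OCC)c2n1)[CH2:7]c1cccnc1`

I start at C2-N1, the bond that turns. Here is the whole molecule: `[C:2](=[O:5])([CH:4]1CCCCC1)[N:1]([c:6]1[s:3]c2cccc(OCC)c2n1)[CH2:7]c1cccnc1`. The step is a turn about the carbon-nitrogen bond of an N-aryl amide. I read the groups on each end of that bond. N1 holds C6 of the benzothiazole ring and the methylene C7, which leads on to the pyridine ring. C2 holds O5 and C4 of the cyclohexyl group. An ethoxy group sits on the benzene part of the fused ring, on the far side from N1. Both energies and geometries were taken from a neural network potential, OrbMol v2.

The forecaster began at the axis and reasoned that the electron-poor benzothiazole ring pulled on the nitrogen lone pair through C6, leaving the amide bond long and its resonance weak. With no polar surroundings in the gas phase to support the ground state, the barrier was placed below that of a simple tertiary amide. Crowding around N1 and the cyclohexyl group pushed it down further, above all in the start form, where the flat ring was thought to press against the cyclohexyl group and turn out of plane. The end form was judged the lower one, with the ring lying flat, S3 touching O5, and the smaller methylene C7 tolerating the cyclohexyl neighbour by turning its pyridyl group away. At the transition state the forecaster saw the lone pair leave the carbonyl and join the ring instead, which stretched C2-N1 almost to a single bond, held a little short of one by a nitrogen that stayed fairly flat.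

Now I turn to the calculation. I begin with where the groups sit. In the first minimum C7 stands on the side of O5, and in the second minimum C6 does. In the first minimum the dihedral angle O5-C2-N1-C7 is about 10°, at the saddle point 84°, in the second minimum about 170°. I follow the ring side as well. The torsion angle O5-C2-N1-C6 reads -66° in the transition structure, against about -165° in the first minimum and about -5° in the second minimum. At the saddle point C7 and C6 straddle the carbonyl plane and lean toward O5. Next I read the bond lengths and the geometry at the nitrogen. C2-N1 comes to 1.45 Å at the saddle point, against 1.39 Å in the first minimum and 1.38 Å in the second minimum. At the transition state the angle sum at N1 comes to about 355°; it is 360° in the first minimum and 360° in the second minimum. At the saddle point C2-O5 reads 1.20 Å; it is 1.22 Å in the first minimum and 1.22 Å in the second minimum. I look past N1 to the neighbouring groups. A turn about C2-C4 comes with the motion. C2-C4 is 1.51 Å in the first minimum, 1.51 Å in the transition structure and 1.55 Å in the second minimum. The tilt about C6-N1, counted from flat, moves from about 40° through about 10° at the saddle to about 10°.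

Now the energies. Values are gas-phase electronic energy, counted from the starting minimum, if nothing else is said. The step needs a climb of 9.8 kcal/mol in electronic energy to the saddle point. The path was traced from a single initial conformer. I also write down a barrier of 9.7 kcal/mol in free energy at 298 K, low modes after Grimme. I add a return barrier of 4.6 kcal/mol in electronic energy. The step ends 5.2 kcal/mol above its start in electronic energy. In free energy at 298 K, the end minus the start is 6.0 kcal/mol. The potential approximates ωB97M-V in def2-TZVPD.

Now I set the forecast beside these numbers. The guess for the barrier in electronic energy, 11.5 kcal/mol, proved 1.7 kcal/mol too high. The guess for end minus start in electronic energy, -2.5 kcal/mol, was 7.7 kcal/mol too low. Only one of the two paths over the top was calculated. The guess for the axis at the saddle point, 1.44 Å, came out 0.01 Å too short.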